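Start with what sits on the reacting atoms. In `C/[N+:4]([CH2-:1])=[CH:2]/C#N` the nitrogen N4 carries a methyl group and a formal positive charge. On one side of it is C1, a bare methylene end drawn with the negative charge. On the other side is C2, drawn with a double bond to N4, which holds one hydrogen and a cyano group. The partner, `CCO[C:3]#[CH:5]`, is an alkyne. C3 bears the ethoxy group through its oxygen, and C5 is the terminal carbon with a hydrogen only.

The product `CCO[C:3]1=[CH:5][C@H:2](C#N)[N:4](C)[CH2:1]1` tells which ends meet. C2-C5 forms, joining the carbon with the cyano group to the terminal alkyne carbon. C1-C3 forms, joining the methylene end to the carbon with the ethoxy group. The triple bond C5-C3 drops to a double bond, and the double bond N4-C2 drops to a single bond. As drawn, the product is a five-membered ring of one nitrogen and four carbons, with the ethoxy group on the ring double bond and the cyano group on the carbon next to nitrogen. The formal charges of the first reactant are gone.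

That is what the drawings say. What does it cost to bring the two molecules to the saddle point, and what comes back once the ring is closed? And how far does the answer differ with the level at which the energy is taken? The saddle point and the minima on both sides were optimised at B3LYP-D3(BJ)/def2-SVP; every other level is a single point on those structures. A word on conventions: unless something else is named, an energy here is an electronic energy at B3LYP-D3(BJ)/def2-SVP in the gas phase, and a barrier is counted from the separated molecules.

At the geometry's own level the calculation finds a 0.9 kcal/mol barrier in electronic energy above the separated molecules at B3LYP-D3(BJ)/def2-SVP in the gas phase. Closing the ring comes with a reaction energy in electronic energy between the separate, relaxed molecules of the two sides at B3LYP-D3(BJ)/def2-SVP in the gas phase that comes to -83.3 kcal/mol.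

Now the other levels, one name at a time. For the first of them, set against B3LYP-D3(BJ)/def2-SVP, B3LYP/def2-SVP//B3LYP-D3(BJ)/def2-SVP raises the barrier, counted from the separated molecules, by 6.8 kcal/mol, both in electronic energy in the gas phase. The ring closure there has a reaction energy in electronic energy between the separate, relaxed molecules of the two sides at B3LYP/def2-SVP//B3LYP-D3(BJ)/def2-SVP in the gas phase that comes to -77.3 kcal/mol.

Next in line, set against B3LYP-D3(BJ)/def2-SVP, M06-2X/6-31G(d)//B3LYP-D3(BJ)/def2-SVP moves the barrier, counted from the separated molecules, by 0.0 kcal/mol, which counts as about the same, both in electronic energy in the gas phase. Its energy for the whole step is a reaction energy in electronic energy between the separate, relaxed molecules of the two sides at M06-2X/6-31G(d)//B3LYP-D3(BJ)/def2-SVP in the gas phase that comes to -90.7 kcal/mol.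

For the remaining level, set against B3LYP-D3(BJ)/def2-SVP, ωB97X-D/6-311+G(d,p)//B3LYP-D3(BJ)/def2-SVP raises the barrier, counted from the separated molecules, by 3.2 kcal/mol, both in electronic energy in the gas phase. The matching figure for the ring closure is a reaction energy in electronic energy between the separate, relaxed molecules of the two sides at ωB97X-D/6-311+G(d,p)//B3LYP-D3(BJ)/def2-SVP in the gas phase that comes to -87.3 kcal/mol.

Side by side for this one saddle point, with the saddle point and the minima on both sides kept as optimised at B3LYP-D3(BJ)/def2-SVP, the barrier in electronic energy above the separated molecules in the gas phase comes to 0.9 kcal/mol at B3LYP-D3(BJ)/def2-SVP, 7.8 kcal/mol at B3LYP/def2-SVP, 1.0 kcal/mol at M06-2X/6-31G(d) and 4.1 kcal/mol at ωB97X-D/6-311+G(d,p).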